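Which bonds change in `C[C:9](N)([OH:8])[CH:4](C)CN>>C[C:9](N)=[O:8].C[CH2:4]CN`, and how far and which way is the barrier of this step corrected, with what margin for a further step of its class? The ring of atoms in which the bonds change holds C9, O8, H8 and C4: four atoms at the saddle point. Sorted by what happens to the bonds, this step stands with steps that start from one molecule, from two public data sets, recomputed at one level, in which likewise a carbon-hydrogen bond forms, a carbon-carbon bond breaks, a hydrogen-oxygen bond breaks and a carbon-oxygen single bond becomes a double bond. In the steps of one class the same bonds change and the same ones share an atom; the members have at most 10 non-hydrogen atoms. The reactant is one open-chain molecule with a hydroxyl group and two amino groups; as drawn, it has no ring and no formal charge. C9 carries four groups other than hydrogen: a methyl group, an amino group, the hydroxyl oxygen O8 and C4. C4 is the adjoining carbon, and beside C9 it carries one hydrogen, a methyl group and an aminomethyl group. O8 is single-bonded to C9 and to the hydroxyl hydrogen H8. In this one step O8-H8 breaks, C4-H8 forms and C9-C4 breaks, and one molecule becomes two. C9-O8 rises to a double bond. One product is acetamide `C[C:9](N)=[O:8]`, whose C9 now bears a double bond to O8. The other is propylamine `C[CH2:4]CN`, whose C4 now bears the former H8 where C9 stood. One level throughout, B3LYP-D3(BJ)/def2-SVP, gas phase, geometries and harmonic frequencies included; in this class one molecule passes through the saddle point; each barrier is taken from the minimum at the reactant end of the path. Vibrations keep half a quantum each even at absolute zero: the zero-point energy; its change on the way to the saddle point goes into the barrier. The electronic barrier of this step, 64.1 kcal/mol, becomes 58.8 kcal/mol with zero-point energy: the correction amounts to -5.3 kcal/mol. Over 191 counted steps of the class: a median correction of -4.9 kcal/mol, -5.7 kcal/mol to -3.9 kcal/mol for four in five; this step's correction lies inside that range. With 4.9 kcal/mol taken off, the electronic barrier met the barrier with zero-point energy within 1.0 kcal/mol in at least four of five counted steps; the same serves for a further step of the class. Applied here the rule yields 59.2 kcal/mol, the calculation 58.8 kcal/mol; that leaves 0.4 kcal/mol, which is inside the margin.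

How often such an estimate holds was counted on some computed cases of the class; for further cases it may hold less often.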